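In `CC(C)(O)[CH:1]=O.O[CH:2]=[CH2:9]>>CC(C)(O)[C:1](=O)[CH:2](O)[CH3:9]`, the aldehyde carbon C1 carries the carbonyl oxygen and the hydrogen H1, and its neighbour is a carbon bearing two methyl groups and a hydroxyl group, while in the enol C2 carries a hydroxyl group and one hydrogen and its partner in the double bond, C9, is a methylene end. In this step, as in every member of its class, a carbon-carbon bond forms, a carbon-hydrogen bond forms, a carbon-hydrogen bond breaks and a carbon-carbon double bond becomes a single bond; the members are steps that start from two molecules, all from a public data set and recomputed here. In the steps of one class the same bonds change and the same ones share an atom; the members have at most 10 non-hydrogen atoms. The aldehyde is the molecule that supplies both fragments of the addition: its hydrogen H1 and its carbonyl carbon C1. The enol supplies the double bond C2-C9 that receives them, one fragment on each carbon. C1-H1 breaks, and H1 passes to the methylene end, where C9-H1 forms. C1 keeps its oxygen and its neighbouring carbon and takes the hydroxyl-bearing carbon of the enol as a new partner: C2-C1 forms. C2-C9 drops to a single bond. At the saddle point the reacting atoms C1, H1, C9 and C2 form a ring of four atoms. The product, `[CH3:9][CH:2](O)[C:1](=O)C(C)(C)O`, is a ketone with a new carbon-carbon bond at its carbonyl carbon C1; C2 now bears the hydroxyl group, one hydrogen, C1 and C9, and C9 is a methyl group that holds the former H1. In this class two molecules meet at the saddle point; level, geometries and harmonic frequencies: B3LYP-D3(BJ)/def2-SVP; ideal gases, 298.15 K, 1 atm each; barriers count from the separated molecules. To reach a free energy of activation the electronic barrier is corrected for zero-point energy, for thermal enthalpy and, through minus the temperature times its change, for entropy. The electronic barrier of this step, 45.0 kcal/mol, becomes 58.6 kcal/mol in free energy: the correction amounts to +13.6 kcal/mol. At the saddle point the two partners travel and tumble as one body; the free motion that is lost shows in the entropy term, +14.4 kcal/mol by itself. The class is counted over 72 steps: their median correction is +12.5 kcal/mol, and four in five of them fall between +10.0 kcal/mol and +14.5 kcal/mol; the step told here lies inside that range. An estimate for a further step of the class: its electronic barrier and 12.5 kcal/mol on top, give or take 2.5 kcal/mol; at least four counted steps in five bear that out. Here: 57.5 kcal/mol by the sum, 58.6 kcal/mol by the calculation: 1.1 kcal/mol apart, inside the margin.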